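Start with the two partners as drawn. The diene is the five-membered ring `Br[c:2]1[cH:6][cH:1]o[cH:7]1`: C1 and C7 flank the ring oxygen, C2 carries the bromine and is joined to C7, and C6 links C1 with C2. The other partner is `C/[CH:3]=[CH:8]/C=[O+]\[B-](F)(F)F`, an enal whose carbonyl oxygen is tied to a trifluoroborate unit. Its alkene carbon C3 bears a methyl group, and C8 bears the boron-bound aldehyde carbon. To reach `C[C@@H:3]1[C@H:7]2O[C@H:1]([CH:6]=[C:2]2Br)[C@H:8]1/C=[O+]\[B-](F)(F)F`, C1-C8 forms and C7-C3 forms. C6-C2 rises to a double bond, while C1-C6, C2-C7 and C8-C3 each drop to a single bond. At the saddle point the reacting atoms make up a ring of six atoms, and the arrangement is exo, with the enal s-trans and boron syn.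

How high should the climb be? The forecaster reasoned that the boron on the carbonyl oxygen would pull electron density out of the alkene and ease the addition. It thought the bromine would make the ring a somewhat poorer diene. The methyl group on C3 was expected to weaken the pull of the boron and to get in the way at that carbon. The forecaster assumed that the exo, s-trans arrangement would add nothing further to the cost of disturbing the furan ring. For the reaction energy, the forecaster argued that trading two pi bonds for two sigma bonds should release energy. It expected that release to be eaten into by the loss of the furan's stabilisation, by the tension of the bridged ether, and by a weaker boron complex once the aldehyde would no longer be conjugated.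

Before any energy, the convention: the level is ωB97M-V/def2-TZVP//B3LYP-D3(BJ)/def2-SVP in the gas phase and the energies are given in electronic energy, unless something else is named; a barrier is counted from the separated molecules. For this saddle point the calculation finds a barrier of 9.7 kcal/mol in electronic energy above the separated molecules at ωB97M-V/def2-TZVP//B3LYP-D3(BJ)/def2-SVP in the gas phase. On the height of the climb, the blind forecast of 14.0 kcal/mol for the barrier in electronic energy above the separated molecules at ωB97M-V/def2-TZVP//B3LYP-D3(BJ)/def2-SVP in the gas phase came out 4.3 kcal/mol too high. The adduct comes out with a reaction energy of -12.1 kcal/mol in electronic energy between the separate, relaxed molecules of the two sides at ωB97M-V/def2-TZVP//B3LYP-D3(BJ)/def2-SVP in the gas phase. The blind forecast of -14.0 kcal/mol for the reaction energy in electronic energy between the separate, relaxed molecules of the two sides at ωB97M-V/def2-TZVP//B3LYP-D3(BJ)/def2-SVP in the gas phase came out 1.9 kcal/mol too low, which counts as a hit.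

The same saddle point carries other numbers once the level is changed: keeping the structures of the saddle point and of the minima on both sides as B3LYP-D3(BJ)/def2-SVP gave them, the barrier in electronic energy above the separated molecules in the gas phase is 3.5 kcal/mol at B3LYP-D3(BJ)/def2-SVP, 14.2 kcal/mol at B3LYP/6-31G(d), 3.0 kcal/mol at B3LYP-D3(BJ)/6-31G(d), 4.8 kcal/mol at PBE0-D3(BJ)/def2-TZVP and 9.7 kcal/mol at ωB97M-V/def2-TZVP. Taking the shifts one at a time, in electronic energy in the gas phase, the change from B3LYP-D3(BJ)/def2-SVP to B3LYP/6-31G(d)//B3LYP-D3(BJ)/def2-SVP raises the barrier, counted from the separated molecules, by 10.7 kcal/mol. With the correction term kept, in electronic energy in the gas phase, the change from B3LYP-D3(BJ)/def2-SVP to B3LYP-D3(BJ)/6-31G(d)//B3LYP-D3(BJ)/def2-SVP moves the barrier, counted from the separated molecules, by 0.5 kcal/mol, which counts as about the same. For the other functional, in electronic energy in the gas phase, the change from B3LYP-D3(BJ)/def2-SVP to PBE0-D3(BJ)/def2-TZVP//B3LYP-D3(BJ)/def2-SVP raises the barrier, counted from the separated molecules, by 1.3 kcal/mol.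

The medium comes last. Going from the gas phase to a conductor-like polarizable continuum model of acetonitrile at B3LYP-D3(BJ)/def2-SVP, in electronic energy, lowers the barrier, counted from the separated molecules, by 1.4 kcal/mol. With the second acetonitrile model, going from the gas phase to the SMD (solvation model based on density) continuum model of acetonitrile at B3LYP-D3(BJ)/def2-SVP, in electronic energy, lowers the barrier, counted from the separated molecules, by 1.9 kcal/mol. For toluene, going from the gas phase to a conductor-like polarizable continuum model of toluene at B3LYP-D3(BJ)/def2-SVP, in electronic energy, moves the barrier, counted from the separated molecules, by 0.8 kcal/mol, which counts as about the same, and going from the gas phase to the SMD (solvation model based on density) continuum model of toluene at B3LYP-D3(BJ)/def2-SVP, in electronic energy, moves the barrier, counted from the separated molecules, by 0.5 kcal/mol, which counts as about the same.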